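Let us start with what you can read off the drawing, the groups on and next to the reacting atoms: `COCN=[C:4]=[N:5]COC.C[C:6](=[O:8])[OH:1]>>COC/N=[C:4](/[NH:5]COC)[O:8][C:6](C)=[O:1]`. Take the left-hand molecule, `COCN=[C:4]=[N:5]COC`. What does C4 carry? Only two nitrogens, each joined to it by a double bond, and no hydrogen and no carbon group at all. One of those nitrogens is labelled N5. What sits on N5? A methoxymethyl group, bonded through its methylene carbon, with the ether oxygen one atom further out. The unlabelled nitrogen on the other side of C4 carries the same group, so the two ends of this molecule are alike as drawn. The label N5 simply marks the end that receives the hydrogen.

Now the partner, `C[C:6](=[O:8])[OH:1]`, which is acetic acid. Its carbon C6 carries a methyl group, the carbonyl oxygen O8 and the hydroxyl oxygen O1, and O1 carries the acidic hydrogen H1.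

The step drawn here, read from left to right, is an addition of a carboxylic acid to a carbodiimide over a ring of six, giving the O-acylisourea.

So which bonds change, and between which atoms? Two bonds form and one breaks. C4-O8 forms, which joins the carbonyl oxygen of the acid to the central carbon of the carbodiimide. N5-H1 forms as well, and O1-H1 breaks, so H1 passes from oxygen to nitrogen in the same step. What happens to the bonds in between? N5-C4 drops to a single bond, O8-C6 drops to a single bond, and C6-O1 rises to a double bond. Now look at the two oxygens of the acid. O8 enters as the carbonyl oxygen and ends as the bridging one. O1 enters as the hydroxyl oxygen and ends as the carbonyl oxygen.

What stands on the right, then? In `COC/N=[C:4](/[NH:5]COC)[O:8][C:6](C)=[O:1]`, C4 holds three neighbours: O8, which carries the acetyl group, N5, which now bears the former H1 and its methoxymethyl group, and the unlabelled nitrogen, still joined to C4 by a double bond and still carrying its own methoxymethyl group.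

How far a bond has come means the share that it has made of its change in Wiberg bond order between the path's two ends; energies are electronic, at B3LYP-D3(BJ)/def2-SVP, in the gas phase, counted from the complex of the two partners. This step's barrier is 16.2 kcal/mol and its reaction energy -6.0 kcal/mol. The saddle point in numbers: N5-H1 1.18 Å (bond order 0.54), C4-O8 2.08 Å (bond order 0.24) and O1-H1 1.32 Å (bond order 0.33). 48%: so far, on the mean, the three forming and breaking bonds have come at the saddle point; over 47 steps of the class, computed alike, the median is 48%, and the middle eight tenths run from 43% to 51%: this step lies inside that span. Halved at the median of their reaction energies, -5.9 kcal/mol, these steps show a median of 47% at the saddle points of the more downhill half and of 50% in the other half: in this class the bonds have come less far at the saddle points of the more downhill steps; this step is of the more downhill half. Beside two other classes computed alike, from the most downhill on, each with its median reaction energy and the median of how far the bonds have come at its saddle points: 376 steps of the kind a retro-Diels-Alder loss of dinitrogen from the bicyclic adduct of an azine and an alkene: -35.3 kcal/mol, 39%; 185 steps of the kind a 4 pi electrocyclic ring closure of a pentadienyl cation: -20.9 kcal/mol, 29%; this step's own class, 47 steps: -5.9 kcal/mol, 48%. In this step's class the bonds have come within 5 points of the class's median in eight of ten or more of the steps: so much to allow for on a next step of the class; less far the more downhill that next step is.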